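Let us begin at the board with what the forecaster could see: the drawn structures and the list of bonds that change. It could see no number from any calculation, so every figure it gave had to come from the drawing alone. Here is the step as drawn: `N1(C([C:4](F)=[CH2:1])=O)CCN(c2ccc(c(Cl)c2)Cl)[C@H](C(=O)NCc2cccs2)C1.C[N:2](C)[CH2:6]>>[C:4]([CH2:1][CH2:6][N:2](C)C)(C(=O)N1CCN(c2cc(Cl)c(cc2)Cl)[C@H](C(=O)NCc2sccc2)C1)F`

The change drawn is an attack of a carbon radical on the unsubstituted end of an alkene that bears a carbonyl group.

We read the substrate from left to right. C1 is the methylene end of the double bond C1-C4, and C4 carries the fluorine and the amide carbonyl group. The amide nitrogen belongs to a six-membered ring with a second nitrogen, and that second nitrogen bears the dichlorophenyl ring. The ring also carries a secondary amide with a thienylmethyl group. None of those groups has a label in the reaction. In the radical, C6 is bonded to N2, and N2 carries the two methyl groups. Between the two sides C1-C6 forms and C1-C4 becomes single, and the product has its unpaired electron on C4. N2-C6 is drawn as a single bond on both sides.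

The forecaster reasoned that the nitrogen lone pair next to the radical centre should raise its energy and make it strongly nucleophilic. It thought the carbonyl group and the fluorine should make the alkene a good partner for such a radical. It argued that this polar match should lower the energy of the transition state. It reasoned that a new sigma bond in place of a pi bond should make the step clearly exothermic, and that this should give an early transition state with a long forming bond. It expected fading nitrogen donation in the radical to keep the barrier from vanishing. It assumed that the radical would give up weak contacts with the substrate to reach the attack geometry, and that this would add to the barrier. The forecaster concluded with one figure for the barrier and one for C1-C6 in the transition state.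

Now we turn to the calculation. For what comes next, the measure is gas-phase electronic energy, from the complex of both partners. Both geometries and energies were taken from the neural network potential OrbMol v2.

The balance of the whole step is a reaction energy of -21.0 kcal/mol, from start to end of the path. The step has a 2.3 kcal/mol barrier. The blind forecast of 5.5 kcal/mol for the barrier lies 3.2 kcal/mol over the calculated value. Only one starting arrangement and conformer of the partners was followed.

Next we write the geometry on the board, bond by bond. The double bond of the substrate gives C1-C4 of length 1.32 Å at the start of the path, then C1-C4 at 1.34 Å in the transition state and C1-C4 at 1.47 Å at the path's product end. Beside the radical centre we find N2-C6 of length 1.37 Å in the path's first minimum, then N2-C6 at 1.36 Å at the saddle point and N2-C6 at 1.44 Å at the path's end.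

That leaves the new bond. It has C1-C6 measuring 1.56 Å at the product end of the path and C1-C6 at 2.48 Å in the transition structure. The guess of 2.35 Å for C1-C6 is 0.13 Å shorter than the calculated value. The potential was trained to match ωB97M-V with def2-TZVPD.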